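`CC[C:7]#[N+:2][CH2-:5].C[C:9](C(F)F)=[O:8]`

An ethyl group sits on C7 of the nitrile ylide, and C5 is a methylene end on N2; a methyl group and a difluoromethyl group sit on the carbonyl carbon C9 of the other partner: `CC[C:7]#[N+:2][CH2-:5].C[C:9](C(F)F)=[O:8]>>CC[C:7]1=[N:2][CH2:5][O:8][C@@:9]1(C)C(F)F`. The step drawn here, read from left to right, is a 1,3-dipolar cycloaddition of a nitrile ylide to a carbonyl group.

What stands on each side? On the left stand two molecules. One is `[CH2-:5][N+:2]#[C:7]CC`, with a formal plus charge on N2 and a formal minus charge on C5. The other is `C[C:9](=[O:8])C(F)F`, with its double bond between C9 and O8. On the right stands one molecule, `CCC1=NCO[C@@]1(C)C(F)F`, which carries no formal charge.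

Which bonds are new? C7-C9 forms, between the ethyl-bearing carbon of the ylide and the carbonyl carbon. C5-O8 forms, between the methylene end and the carbonyl oxygen. The two new bonds close a ring of five atoms, which reads C7, N2, C5, O8, C9.

What is gone from the left side? No bond is drawn as broken outright. C9-O8 drops to a single bond. The carbon-nitrogen triple bond of the ylide appears as a carbon-nitrogen double bond in the ring, and both formal charges are gone.

What does the drawing mark at C9? On the left C9 has no stereo mark; on the right it is a stereocentre, drawn as one configuration.

The geometries, the harmonic frequencies and the energies all come from one level, B3LYP-D3(BJ)/def2-SVP in the gas phase; each reaction energy is the difference between the separate, relaxed molecules of the two sides: what the product side has, less what the reactant side has; in this class two molecules become one; free energies are for ideal gases at 298.15 K, each species at 1 atm. The electronic reaction energy of this step, -59.3 kcal/mol, becomes -39.1 kcal/mol in free energy: the correction amounts to +20.2 kcal/mol. The entropy term alone comes to +16.0 kcal/mol: the product is one molecule where two moved and turned freely, and that motion is now vibration; the remaining +4.2 kcal/mol of the correction comes from zero-point energy and thermal enthalpy. Over all 22,021 computed steps in which two molecules become one, whatever their class, none larger than 28 non-hydrogen atoms, the corrections centre on a median of +18.1 kcal/mol, with four in five between +16.1 kcal/mol and +19.7 kcal/mol; without a class to go by, the estimate is the electronic reaction energy plus 18.1 kcal/mol, give or take 2.0 kcal/mol. The margin is too narrow for some kinds of joining, though, whose correction is only about 15 kcal/mol. +19.9 kcal/mol is the median correction of 51 counted steps of this one class; four in five of them lie from +18.4 kcal/mol to +20.6 kcal/mol; this step's own correction lies inside that range. The finer rule puts the reaction energy in free energy of a further step of the class at its electronic reaction energy plus 19.9 kcal/mol, margin 1.5 kcal/mol, that range's farthest reach from its median; the two margins come from how far the corrections scatter; the error of the level itself is in neither. This step by the coarser rule: -41.2 kcal/mol, against -39.1 kcal/mol from the calculation, a gap of 2.1 kcal/mol, outside that rule's margin of 2.0 kcal/mol. By the class's median, -59.3 kcal/mol plus 19.9 kcal/mol, the estimate for this step is -39.4 kcal/mol: a gap of 0.3 kcal/mol to the computed -39.1 kcal/mol, inside the class's margin of 1.5 kcal/mol; the nearer estimate is the class's.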